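`CO[C:7]([CH:1]=[CH2:5])=[CH2:2].N#C/[CH:3]=[CH:8]/C#N`

Six carbon atoms, C5, C1, C7, C2, C8 and C3, make up the ring of reacting atoms at the saddle point of this cycloaddition. Four of them belong to the diene `CO[C:7]([CH:1]=[CH2:5])=[CH2:2]`, whose methoxy group stands on C7. The other two belong to the alkene `N#C/[CH:3]=[CH:8]/C#N`, where C3 and C8 each bear a cyano group.

The drawn structures fix what has to happen. C5-C3 forms and C2-C8 forms, one new bond at each methylene end of the diene. C5-C1 drops to a single bond, C7-C2 drops to a single bond and C3-C8 drops to a single bond, while C1-C7 rises to a double bond. The product `CO[C:7]1=[CH:1][CH2:5][C@@H:3](C#N)[C@H:8](C#N)[CH2:2]1` is a cyclohexene that keeps the methoxy group on its double bond and carries the two cyano groups on neighbouring ring carbons.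

The saddle point and the minima on both sides were optimised at B3LYP-D3(BJ)/def2-SVP; every other level discussed below is a single point on those structures. How high is the barrier at the level of the optimisation, and what does each of the other levels make of it? As a convention for the discussion, unless something else is named, an energy here is an electronic energy at B3LYP-D3(BJ)/def2-SVP in the gas phase, and a barrier is counted from the separated molecules.

The optimisation level itself yields a barrier of 10.2 kcal/mol in electronic energy above the separated molecules at B3LYP-D3(BJ)/def2-SVP in the gas phase. The energy balance of the step is a reaction energy in electronic energy between the separate, relaxed molecules of the two sides at B3LYP-D3(BJ)/def2-SVP in the gas phase that comes to -46.4 kcal/mol.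

What does a change of basis set alone bring? The single points return a barrier of 13.3 kcal/mol in electronic energy above the separated molecules at B3LYP-D3(BJ)/def2-TZVP//B3LYP-D3(BJ)/def2-SVP in the gas phase. Against the optimisation level, going from B3LYP-D3(BJ)/def2-SVP to B3LYP-D3(BJ)/def2-TZVP//B3LYP-D3(BJ)/def2-SVP, in electronic energy in the gas phase, raises the barrier, counted from the separated molecules, by 3.1 kcal/mol.

Next comes a second functional in the original basis set, for which the result is a barrier of 8.4 kcal/mol in electronic energy above the separated molecules at PBE0-D3(BJ)/def2-SVP//B3LYP-D3(BJ)/def2-SVP in the gas phase. Here going from B3LYP-D3(BJ)/def2-SVP to PBE0-D3(BJ)/def2-SVP//B3LYP-D3(BJ)/def2-SVP, in electronic energy in the gas phase, lowers the barrier, counted from the separated molecules, by 1.8 kcal/mol.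

The third functional was applied with three basis sets. In the original basis set, going from B3LYP-D3(BJ)/def2-SVP to ωB97X-D/def2-SVP//B3LYP-D3(BJ)/def2-SVP, in electronic energy in the gas phase, raises the barrier, counted from the separated molecules, by 4.2 kcal/mol. With the second of its basis sets, going from B3LYP-D3(BJ)/def2-SVP to ωB97X-D/def2-TZVP//B3LYP-D3(BJ)/def2-SVP, in electronic energy in the gas phase, raises the barrier, counted from the separated molecules, by 7.2 kcal/mol. The remaining level gives a barrier of 15.9 kcal/mol in electronic energy above the separated molecules at ωB97X-D/6-311+G(d,p)//B3LYP-D3(BJ)/def2-SVP in the gas phase.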